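How high is the barrier on each of the two paths by which this ring gives up sulfur dioxide, and what sets them apart?

Let us begin with the drawing and leave energies aside for now. The starting ring is `O=[S@@:2]1[CH2:4][C:3](c2ccco2)=[CH:9][CH2:6][O:7]1`. Read it atom by atom. S2 carries a doubly bonded oxygen outside the ring and has two ring neighbours, the methylene carbon C4 and the oxygen O7. C4 is joined to C3, and C3 bears a furan ring, attached through the furan carbon next to the furan oxygen. C3 is drawn double to C9, C9 is joined to the methylene carbon C6, and C6 is bonded to O7. Counting round gives a ring of six atoms: S2, C4, C3, C9, C6 and O7. The furan ring thus sits on an atom next to C4, and the oxygen outside the ring sits on S2 itself.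

Now the change as drawn: `O=[S@@:2]1[CH2:4][C:3](c2ccco2)=[CH:9][CH2:6][O:7]1>>O=[S:2]=[O:7].c1coc([C:3](=[CH2:4])[CH:9]=[CH2:6])c1`. C4-S2 breaks and C6-O7 breaks. O7 stays on sulfur, which leaves with its two oxygens as sulfur dioxide. The four carbons C4, C3, C9 and C6 remain as a chain, a diene that carries the furan ring on C3. In the drawing, C3-C9 drops to a single bond, C4-C3 rises to a double bond, C9-C6 rises to a double bond, and S2-O7 rises to a double bond. At the transition state the reacting atoms form a ring of six atoms.

So where is the fork? The second path starts from `O=[S@:2]1[CH2:4][C:3](c2ccco2)=[CH:9][CH2:6][O:7]1`. Compare the two strings: the atoms and their connections are identical, and only the configuration at S2 differs. The two rings are mirror images, but that is not the fork, since either enantiomer can take either path. Both paths break the two bonds just named and end in the same two molecules. The fork lies in the shape of the transition state: the path drawn from the ring shown earlier is called exo, and the path drawn from this second ring is called endo.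

Here is what one would expect from the structures alone. The forecaster reasoned that the furan ring on C3 would help both paths equally and could not tell them apart. The forecaster argued that the oxygen on S2 would be the deciding feature. On the endo path that oxygen should sit above the growing diene, and the sulfur should draw some help from the nearby pi density. The oxygen on the exo path would miss that contact, and it would be forced to eclipse the hydrogens on C4. The forecaster expected that the endo path would have the lower barrier. The forecaster reasoned that the size of this gap would rest on weak contacts and on no strong difference in bonding.

Barriers are counted from the reactant at its lowest located minimum; unless something else is named they are given in electronic energy, in the gas phase, at ωB97M-V/def2-TZVP//B3LYP-D3(BJ)/def2-SVP. On the order of the two barriers, the blind forecast that the endo path would have the lower barrier holds: the barrier in electronic energy above the reactant at its lowest located minimum at ωB97M-V/def2-TZVP//B3LYP-D3(BJ)/def2-SVP in the gas phase on the exo path, 25.5 kcal/mol, is higher than that on the endo path, 24.2 kcal/mol. The blind forecast of 1.5 kcal/mol for the gap by which the endo path would lie below the other, both barriers taken in electronic energy above the reactant at its lowest located minimum at ωB97M-V/def2-TZVP//B3LYP-D3(BJ)/def2-SVP in the gas phase, came out 0.2 kcal/mol too large, which counts as a hit.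

Side by side, the barrier in electronic energy above the reactant at its lowest located minimum at ωB97M-V/def2-TZVP//B3LYP-D3(BJ)/def2-SVP in the gas phase of the endo path lies 1.3 kcal/mol below that of the exo path. The endo path is favoured over the exo path, of the paths computed.

What do the two transition states look like? The bond orders are of Wiberg's kind, in the IAO basis, at B3LYP-D3(BJ)/def2-SVP. For the two breaking bonds, the two paths are about the same in the mean share of their change in bond order that the two breaking bonds have made, the share of its change in bond order that C4-S2 has made, the share of its change in bond order that C6-O7 has made and the synchronicity, all at the transition state. As for the place on the path, the transition state is central in both paths. The difference between the two transition states remains their shape, exo or endo.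

Now the products of each path. On that side, the reaction energy in electronic energy between the separate, relaxed molecules of the two sides at ωB97M-V/def2-TZVP//B3LYP-D3(BJ)/def2-SVP in the gas phase on the exo path, 12.0 kcal/mol, and that on the endo path, 12.1 kcal/mol, are about the same. That small gap can only come from the conformers computed.

Last, the two barriers come once more, at the level used for the geometries: the barrier in electronic energy above the reactant at its lowest located minimum at B3LYP-D3(BJ)/def2-SVP in the gas phase on the exo path, 20.8 kcal/mol, and that on the endo path, 20.3 kcal/mol, are about the same.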